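The forecaster thought of cost as soon as it saw the two structures. The reactant `C[n:5]1[nH][cH:9][n:7][c:2]1=O` is a ring of five atoms; the product `C[N:5]1N[CH:9]1[N:7]=[C:2]=O` is a ring of three atoms that carries an isocyanate arm. Between the two, the new bond N5-C9 forms and N5-C2 breaks, so the nitrogen with the methyl group moves from the carbonyl carbon to the methine carbon.

The forecaster reasoned that the reactant gives up delocalisation over its ring and an amide-like bond. It reasoned that the product offers only a tight small ring and a cumulated arm in return. On the barrier, the forecaster concluded that it should stand beyond ordinary thermal reach. The forecaster expected a transition state that looks like the product, a late one. It thought that N5-C2 would be stretched well past its normal length. The forecaster argued that N5-C9 should be almost as advanced, since the small ring would have to be largely closed to pay for the lost bond.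

What has to be known to test this? To begin with, where the atoms stand at the saddle point. The reacting atoms there form a ring of four atoms, and the motion across it has a single imaginary frequency of 551i cm-1. For a yardstick, the closed bond in the optimised product shows an N5-C9 distance of 1.43 Å at the product end of the path. The saddle point shows an N5-C9 distance of 1.68 Å at the transition state. The forecast of 1.95 Å for N5-C9 was 0.27 Å too long. How long is the other bond when intact? The starting ring has an N5-C2 distance of 1.41 Å at the reactant end of the path. At the saddle point the calculation finds an N5-C2 distance of 1.63 Å at the transition state. On this breaking bond, the forecast of 2.05 Å for N5-C2 was 0.42 Å too long.

Lengths alone do not say how much bonding has changed, and that question needs a definition: by bond order is meant the Wiberg bond order in the IAO basis, by charge the IAO charge, at B3LYP-D3(BJ)/def2-SVP. By that count the structure holds N5-C9 with a bond order of 0.57 at the transition state and N5-C2 with a bond order of 0.69. How far is each along its way? N5-C9 has covered 56% of the way to its product bond order, and N5-C2 has covered 36% of the way to its product bond order. As for the sequence, along the path N5-C2 lags behind N5-C9. The blind forecast that N5-C9 would be almost as advanced as N5-C2 does not hold: N5-C9 is ahead. Which of the two carries the motion over the top? N5-C9 makes up 80% of the stretching of the two forming and breaking bonds in the imaginary mode. The mean is the number that places the saddle point on the path: the two forming and breaking bonds have made 46% of their change in bond order on average at the transition state. Concerning its position, the blind forecast that the transition state would be late does not hold: the transition state is central.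

There remains the height, and a height means nothing until its convention is fixed: unless something else is named, an energy here is an electronic energy at ωB97M-V/def2-TZVP on geometries from B3LYP-D3(BJ)/def2-SVP in the gas phase, and a barrier is counted from the minimum at the reactant end of the path. What lies at the other end of the path? The computed answer is a reaction energy in electronic energy between the minima at the two ends of the path at ωB97M-V/def2-TZVP//B3LYP-D3(BJ)/def2-SVP in the gas phase that comes to 34.5 kcal/mol. The climb to the saddle point comes out as a barrier in electronic energy above the minimum at the reactant end of the path at ωB97M-V/def2-TZVP//B3LYP-D3(BJ)/def2-SVP in the gas phase that comes to 78.2 kcal/mol. The blind forecast of 68.0 kcal/mol for the barrier in electronic energy above the minimum at the reactant end of the path at ωB97M-V/def2-TZVP//B3LYP-D3(BJ)/def2-SVP in the gas phase was 10.2 kcal/mol too low.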